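How high is the barrier in this step, and where on the path does its saddle point sit? Here is the step as drawn, with the reacting atoms labelled: `C1CC1C1(C2CC2)C[C:1](=[O+:6][O-:4])C1>>C1CC1C1(C2CC2)C[C:1]2(C1)[O:4][O:6]2`. The step drawn here, read from left to right, is a closure of a carbonyl oxide to a dioxirane.

Left side of the drawing: C1 belongs to a cyclobutane and is doubly bonded to O6. O6 carries a formal positive charge, and O4, bonded to O6 at the end of the chain, carries a formal negative charge. Two cyclopropyl groups share the ring carbon across from C1, so neither sits on C1, O4 or O6.

Right side: O4 is now bonded to C1 as well as to O6, so a ring of C1, O4 and O6 closes. The one new bond is C1-O4, and C1-O6 drops to a single bond. The cyclobutane and both cyclopropyl groups come through unchanged in the drawing.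

What I need to pin down at the transition state: how long is C1-O4, and how much bonding has built up there? How much double-bond character does C1-O6 keep? Note on conventions: bond orders are Wiberg bond orders in the IAO basis and charges are IAO charges, at B3LYP-D3(BJ)/def2-SVP.

The optimised saddle point has a C1-O4 distance of 1.99 Å at the transition state, and it has a single imaginary frequency of 454i cm-1. For comparison, the closed ring has a C1-O4 distance of 1.38 Å at the product end of the path. The bond orders at the saddle point are a C1-O4 bond order of 0.35 at the transition state and a C1-O6 bond order of 1.38. C1-O4 stands at 11% of its change in bond order. The transition state is early. The path runs in one stage.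

Which way does charge move on the two atoms of the new bond? At the start of the path, the calculation has a charge of 0.31 e on C1 at the reactant end of the path and a charge of -0.48 e on O4. The saddle point carries a charge of 0.44 e on C1 at the transition state and a charge of -0.44 e on O4.

Now back to the opening question, and the energy convention for these notes: unless the sentence names something else, read every energy as free energy (low modes after Grimme, 1 M) at ωB97M-V/def2-TZVP on geometries from B3LYP-D3(BJ)/def2-SVP in the gas phase and every barrier as measured from the minimum at the reactant end of the path. The climb to the saddle point comes out as a 16.5 kcal/mol barrier above the minimum at the reactant end of the path, in free energy (low modes after Grimme, 1 M) at ωB97M-V/def2-TZVP//B3LYP-D3(BJ)/def2-SVP in the gas phase. And where does the step end? The calculation places the ring product at a reaction energy of -25.0 kcal/mol between the minima at the two ends of the path, in free energy (low modes after Grimme, 1 M) at ωB97M-V/def2-TZVP//B3LYP-D3(BJ)/def2-SVP in the gas phase.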